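Which bonds have to be made and broken in `C[c:5]1[n:9][n:6][n:8](-c2cccc(Cl)c2)[n:7]1>>C[C:5]#[N+:7][N-:8]c1cccc(Cl)c1.[N:9]#[N:6]`? C5-N9 and N8-N6 have to break; what has to be made is multiple bonding, a triple bond between C5 and N7 and another between N6 and N9. The step drawn here, read from left to right, is a loss of dinitrogen from a 2-substituted tetrazole to a nitrile imine. What are you looking at on the left? The reactant is a five-membered ring of one carbon and four nitrogens, running C5, N9, N6, N8, N7 and back to C5. C5 carries a methyl group. N8 carries a phenyl ring with a chlorine meta to the attachment point. Where do the two breaking bonds lie? Each one ends at the neighbouring pair N6 and N9: C5-N9 joins that pair to the ring carbon on one side, and N8-N6 joins it to the substituted nitrogen on the other. What leaves the ring? N9 and N6 go off as `N#N`. The open chain that remains, `C[C:5]#[N+:7][N-:8]c1cccc(Cl)c1`, has a positive charge on N7 and a negative charge on N8. Gas phase, electronic energies, barriers from the minimum at the reactant end of the path; the geometries come from B3LYP-D3(BJ)/def2-SVP. This step's barrier reads 44.4 kcal/mol at M06-2X/def2-TZVP and 45.8 kcal/mol at ωB97M-V/def2-TZVP, a move by +1.4 kcal/mol. In its class the 67 steps computed alike have a median move of +1.3 kcal/mol; between +0.8 kcal/mol and +1.4 kcal/mol fall eight of ten moves: this step lies at the upper edge of that span. What to allow for on a next step of this class computed alike: 0.5 kcal/mol around the barrier at M06-2X/def2-TZVP with the class's median added, as in eight of ten or more of these steps. For this step the sum of 44.4 kcal/mol and the median is 45.7 kcal/mol; the barrier at ωB97M-V/def2-TZVP is 45.8 kcal/mol, 0.1 kcal/mol away, within the allowance; without the median the distance is 1.4 kcal/mol. This step is one of the 67 steps counted.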